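The drawn structures are these: `C1c2c(OC=CO1)cccc2N1CCN(CN2C(=O)[C@H:4]3CCCC[N:6]3C2=O)CC1.[O:5][N:1]1C(=O)c2ccccc2C1=O>>O=C1N(CN2CCN(c3c4COC=COc4ccc3)CC2)C(=O)[C:4]2[N:6]1CCCC2.O=C1c2ccccc2C(=O)[N:1]1[OH:5]`. On the left stand the substrate and the phthalimide oxyl. In the substrate, C4 is bonded to H4, to N6, to a ring carbonyl carbon and to a methylene carbon. C4 and N6 are shared by a five-membered ring and a six-membered ring. In the phthalimide oxyl, O5 is bonded to N1, and N1 stands between two carbonyl groups. On the right, the former H4 is bonded to O5. C4-H4 breaks and H4-O5 forms.

This is a hydrogen atom transfer to the phthalimide N-oxyl radical.

What can be reasoned from the structures alone? The forecaster was shown the structures, the bonds that change, the method and what was asked, and no number. The forecaster pictured the oxygen radical taking H4 from C4 in a nearly linear arrangement. The forecaster reasoned that the barrier would depend mainly on the energy of the reaction and on polar effects. The forecaster reasoned that the ring carbonyl and N6 would both stabilise the radical at C4. The forecaster argued that the carbon-hydrogen bond should be weaker than an ordinary tertiary one. The lone pair on N6 should be shared with its own carbonyl group, which should reduce its donation into the breaking bond. The attached carbonyl should also make the hydrogen less hydridic, and the electrophilic oxyl radical should get a less favourable polar match than with a simple amine alpha position. From all this the forecaster expected a real barrier, with weak contacts between the partners partly given up at the saddle point.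

And the shape of the transition state? The forecaster expected a nearly central one, slightly early. C4-H4 should be clearly stretched. The forecaster reasoned that H4-O5 would be the shorter of the two, since a partial oxygen-hydrogen bond should normally be shorter than a partial carbon-hydrogen bond at a comparable stage of transfer.

How high is the barrier, then? Values are gas-phase electronic energy, measured from the complex of the two partners. The energies and geometries were produced by OrbMol v2, a neural network potential. The potential was trained to match ωB97M-V with def2-TZVPD. A small network taught on related steps at the potential's target DFT level corrected the electronic energies. For this hydrogen transfer the calculation arrives at a barrier that comes to 18.9 kcal/mol. The blind forecast of 13.0 kcal/mol for the barrier turned out 5.9 kcal/mol too low. A single conformer and arrangement of the partners was followed, and a lower one may exist.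

What separates the two sides of the step? The computed minima stand at an energy change of -13.0 kcal/mol from the first minimum to the last, where the products stay together as one complex.

What do the neighbouring bonds look like in the three pictures? The ring of the substrate has C4-N6 at 1.46 Å at the reactant end, C4-N6 at 1.40 Å in the transition state and C4-N6 at 1.35 Å at the product end of the path. The phthalimide side has N1-O5 of length 1.25 Å in the path's first minimum, N1-O5 at 1.32 Å in the transition structure and N1-O5 at 1.36 Å in the path's last minimum.

How long is the breaking bond at the transition state? The reactant has a C4-H4 length of 1.09 Å in the path's first minimum, and the optimised saddle point shows C4-H4 measuring 1.31 Å in the transition state. The guess of 1.29 Å for C4-H4 turned out 0.02 Å too short.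

And the new bond on O5? The product has H4-O5 measuring 0.99 Å at the end of the path, and the saddle point has an H4-O5 distance of 1.24 Å in the transition state. The guess of 1.22 Å for H4-O5 was 0.02 Å too short. The electronic energies hold no zero-point energy, and a hydrogen moves in this step. The drawing leaves out a hydrogen bond from the former H4 to a carbonyl oxygen (two bonds from C4), present at the end.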